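Which bonds have to be made and broken in `C=[CH:1][C:2](=O)/[N:4]=[CH:5]\[NH2:8]>>C=[CH:1][C@@H:5]([N:4]=[C:2]=O)[NH2:8]`? C5-C1 forms and C2-C1 breaks. C2-N4 rises to a double bond, and C5-N4 drops to a single bond. So the vinyl group, attached through C1, leaves the carbonyl carbon C2 and arrives on C5, which also carries the amino group of N8. The oxygen stays on C2, and the product holds an isocyanate group.

What does the path have to pass through? In the calculation, four of the five labelled atoms form a ring at the saddle point, and a bond that changes lies outside it. The saddle point and the minima on both sides were optimised at B3LYP-D3(BJ)/def2-SVP, and each further level named below is a single point on those structures.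

Three things remain open. How high is the barrier? What separates the two ends of the path? And how far does each number differ from level to level?

Energies are given in electronic energy at B3LYP-D3(BJ)/def2-SVP in the gas phase, unless something else is named, and a barrier is counted from the minimum at the reactant end of the path. For this migration of the vinyl group, the calculation finds a 70.1 kcal/mol barrier in electronic energy above the minimum at the reactant end of the path at B3LYP-D3(BJ)/def2-SVP in the gas phase. The overall step comes with an 11.2 kcal/mol reaction energy in electronic energy between the minima at the two ends of the path at B3LYP-D3(BJ)/def2-SVP in the gas phase.

A barrier is always a barrier at some level, so the sceptic asks for another one. What does the first single point give? Computed on those structures, the step has a 69.8 kcal/mol barrier in electronic energy above the minimum at the reactant end of the path at M06-2X/def2-TZVP//B3LYP-D3(BJ)/def2-SVP in the gas phase. For the two ends of the path, this single point gives an 8.0 kcal/mol reaction energy in electronic energy between the minima at the two ends of the path at M06-2X/def2-TZVP//B3LYP-D3(BJ)/def2-SVP in the gas phase. How large is the shift against the level of the geometry? Set against B3LYP-D3(BJ)/def2-SVP, M06-2X/def2-TZVP//B3LYP-D3(BJ)/def2-SVP moves the barrier, counted from the minimum at the reactant end of the path, by 0.3 kcal/mol, which counts as about the same, both in electronic energy in the gas phase.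

One more single point remains to be examined. Here the step has a 69.4 kcal/mol barrier in electronic energy above the minimum at the reactant end of the path at ωB97M-V/def2-TZVP//B3LYP-D3(BJ)/def2-SVP in the gas phase. The two ends of the path are separated by an 8.7 kcal/mol reaction energy in electronic energy between the minima at the two ends of the path at ωB97M-V/def2-TZVP//B3LYP-D3(BJ)/def2-SVP in the gas phase. And the shift in this case? Set against B3LYP-D3(BJ)/def2-SVP, ωB97M-V/def2-TZVP//B3LYP-D3(BJ)/def2-SVP moves the barrier, counted from the minimum at the reactant end of the path, by 0.7 kcal/mol, which counts as about the same, both in electronic energy in the gas phase.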